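`C[C:3](=O)[N@H+:5]([O-:8])[C:1]#N`

The bonds to settle are O8-C1 and N5-C1, in `C[C:3](=O)[N@H+:5]([O-:8])[C:1]#N>>C[C:3](=O)[NH:5][O:8][C:1]#N`. Sorted by what happens to the bonds, this step stands with steps that start from one molecule, from a public data set, recomputed at one level, in which likewise a carbon-oxygen bond forms and a carbon-nitrogen bond breaks. Of a structure only the changing bonds, and which of them have an atom in common, decide on membership; 10 non-hydrogen atoms is the largest member's size.

What is the reactant? It is an open-chain molecule with the nitrogen N5 at its centre. N5 carries four substituents: a hydrogen, the acetyl group through its carbonyl carbon C3, the oxygen O8, and the cyano group through its carbon C1. All four differ, and the drawing fixes N5 as a stereocentre. C3 bears the methyl group and the carbonyl oxygen. N5 has a positive formal charge and O8 a negative one, and O8 is bonded to N5 alone.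

Which atom do the changing bonds share? They share C1. It is triply bonded to the cyano nitrogen, and its other bond runs to N5. O8 is bonded to that same N5, so C1 and O8 are neighbours of one atom. In the step, N5-C1 breaks and O8-C1 forms.

What is new in the product? O8 now bears N5 and C1 and is formally uncharged. N5 now bears C3, O8 and its hydrogen, also formally uncharged. C1 now bears O8 and the triple bond to nitrogen.

One level throughout, B3LYP-D3(BJ)/def2-SVP, gas phase, geometries and harmonic frequencies included; in this class one molecule passes through the saddle point; each barrier is taken from the minimum at the reactant end of the path. No vibration is ever at rest; what all of them keep at absolute zero is the zero-point energy, and its change enters the barrier. A correction of -0.3 kcal/mol leads from this step's barrier of 17.7 kcal/mol in electronic energy to 17.4 kcal/mol with zero-point energy. -2.1 kcal/mol is the median correction over 137 of the class's steps, and -2.7 kcal/mol to -0.9 kcal/mol holds four in five of them; the step told here lies over that range. With 2.1 kcal/mol taken off, the electronic barrier met the barrier with zero-point energy within 1.2 kcal/mol in at least four of five counted steps; the same serves for a further step of the class. The rule's answer for this step is 15.6 kcal/mol, the calculated barrier 17.4 kcal/mol; they part by 1.8 kcal/mol: outside the margin.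

How often such an estimate holds was counted on some computed cases of the class; for further cases it may hold less often.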